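`N#C[C:3]1=[C:6](c2ccco2)[C@H:7]2O[C@@H:4]1[CH:8]=[CH:1]2`

I start with what is drawn. C3 carries a cyano group. C6 carries a furan ring. C3 and C6 share a double bond, so those two substituents stand on neighbouring carbons. C3 is bonded to the bridgehead C4, and C6 is bonded to the bridgehead C7. One oxygen bridges C4 and C7. C8 and C1 form the other bridge, a double bond that carries hydrogens only. I write the step down: `N#C[C:3]1=[C:6](c2ccco2)[C@H:7]2O[C@@H:4]1[CH:8]=[CH:1]2>>N#C[c:3]1[c:6](-c2ccco2)[cH:7]o[cH:4]1.[CH:1]#[CH:8]`. As drawn, from left to right, this step is a retro-Diels-Alder loss of an alkyne from a 7-oxanorbornadiene to a furan. Two bonds break, C7-C1 and C4-C8. C8 and C1 leave as the alkyne. C3, C4, C6, C7 and the bridging oxygen stay behind as the new furan ring, and it keeps the cyano group and the furan substituent.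

I take the expectations next. The forecaster reasoned that the cyano group would polarise the new ring most strongly at the adjacent bridgehead C4. It expected the furan ring on C6 to be a weaker perturbation at C7. C4-C8 should then loosen first. Both bonds should still stretch through a single transition state with no intermediate, so the forecaster pictured a path in one stage. The forecaster reasoned that the triple bond of the leaving alkyne would be costly to form, and that this would keep the barrier up. The forecaster judged that the step would be roughly thermoneutral, so the transition state should be central.

Now I walk the path from the reactant end. Energies are given in electronic energy at B3LYP-D3(BJ)/def2-SVP in the gas phase, unless something else is named, and a barrier is counted from the minimum at the reactant end of the path. Bond orders are Wiberg bond orders in the IAO basis and charges are IAO charges. The bonds to watch are C7-C1 and C4-C8. At 4% of the stretch of the path in which the bonds change the electronic energy at B3LYP-D3(BJ)/def2-SVP in the gas phase is 6.7 kcal/mol above the minimum at the reactant end of the path, with C7-C1 at 1.68 Å (bond order 0.90), C4-C8 at 1.67 Å (0.91).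

Where does the transition state lie? The transition state comes at 54% of the stretch of the path in which the bonds change. The blind forecast that the transition state would be central does not hold: the two breaking bonds have made 61% of their change in bond order at the transition state, on average: by that measure (under 40% early, over 60% late) it is late; where it lies on the way, in per cent of the stretch, is another measure.

How high is that point? The calculation finds a barrier of 43.7 kcal/mol in electronic energy above the minimum at the reactant end of the path at ωB97M-V/def2-TZVP//B3LYP-D3(BJ)/def2-SVP in the gas phase. The path itself carries a barrier of 40.2 kcal/mol in electronic energy above the minimum at the reactant end of the path at B3LYP-D3(BJ)/def2-SVP in the gas phase. The blind forecast of 35.0 kcal/mol for the barrier in electronic energy above the minimum at the reactant end of the path at B3LYP-D3(BJ)/def2-SVP in the gas phase lies 5.2 kcal/mol under the calculated value.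

Do C7-C1 and C4-C8 go one after the other? The blind forecast that C4-C8 would change before C7-C1 along the path does not hold: along the path C7-C1 and C4-C8 change together.

And the shape of the path? The forecast that the path would run in one stage holds: the path runs in one stage.

Beyond the saddle point I look at C7-C1 and C4-C8 again. At 75% of the stretch of the path in which the bonds change the electronic energy at B3LYP-D3(BJ)/def2-SVP in the gas phase is 34.7 kcal/mol above the minimum at the reactant end of the path, with C7-C1 at 2.38 Å (bond order 0.15), C4-C8 at 2.37 Å (0.15). At 75% of that stretch the path is not yet at its end: the energy there lies 18.4 kcal/mol above the minimum at the product end of the path. The step comes with a 16.3 kcal/mol reaction energy in electronic energy between the minima at the two ends of the path at B3LYP-D3(BJ)/def2-SVP in the gas phase. At this level and between these minima, the step is more uphill than the forecaster's guess of roughly thermoneutral.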